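`CC(=O)[N:9]=[S@:5](c1ccccc1)[CH2:4][C:1](C)=[CH2:6]`

Two bonds have to change here, C6-N9 to be made and C4-S5 to be broken, and you can read both off the reaction as drawn: `CC(=O)[N:9]=[S@:5](c1ccccc1)[CH2:4][C:1](C)=[CH2:6]>>CC(=O)[N:9]([CH2:6][C:1](C)=[CH2:4])[S:5]c1ccccc1`. As drawn, from left to right, this step is a [2,3] rearrangement of an allyl sulfilimine to an N-allyl sulfenamide.

What do you have on the left? Start at sulfur. S5 carries a phenyl ring and the methylene carbon C4, and it is doubly bonded to N9; the drawing also gives S5 a defined configuration. What sits on N9? An acetyl group, attached through its carbonyl carbon, and that group is the one substituent N9 has apart from S5. Now walk outward from C4 and you reach C1, which bears a methyl group and a double bond to the methylene end C6. Follow the chain N9, S5, C4, C1, C6, and you find the two atoms that have to meet at its two ends.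

What is new on the right? C6-N9 is the new bond, and N9 now bears the acetyl group, S5 and C6. S5 is left with the phenyl ring and a single bond to N9, and the product is drawn with no configuration at sulfur. C1-C4 rises to a double bond, and C6-C1 drops to a single bond. Where does that leave C4? It is now the methylene end of the alkene, and C6 is the methylene carbon attached to nitrogen.

Counted from the reactant at its lowest located minimum: electronic energies, gas phase, geometries from B3LYP-D3(BJ)/def2-SVP throughout. 21.2 kcal/mol at M06-2X/def2-TZVP, 22.8 kcal/mol at ωB97M-V/def2-TZVP: this step's barrier moves by +1.6 kcal/mol between the two. In its class the 70 steps computed alike have a median move of +1.3 kcal/mol; eight of ten of those steps lie between +0.8 kcal/mol and +1.7 kcal/mol: this step lies inside that span. What carries over to a next step computed alike is the barrier at M06-2X/def2-TZVP plus the class's median, with an allowance of 0.5 kcal/mol, as an estimate of the barrier at ωB97M-V/def2-TZVP: eight of ten or more of the steps counted came within the allowance. This step's own barriers, 21.2 kcal/mol at M06-2X/def2-TZVP and 22.8 kcal/mol at ωB97M-V/def2-TZVP, differ by 1.6 kcal/mol; the sum with the median is 22.5 kcal/mol, 0.3 kcal/mol the distance left: within the allowance. The 70 steps counted include this step.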